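We start at the pyridine end of `c1(-c2cnccc2)[n:3][n:5]2c(s1)n[n:9][c:7]2-[c:4]1[c:2](ccc[c:6]1[Cl:1])[Cl:8]`, compound P. From the pyridine ring a single bond leads to a five-membered ring holding sulfur, and that ring shares an edge with a second five-membered ring of three nitrogens and two carbons. At C7 of that second ring we reach the bond C4-C7, which carries a benzene ring. Beside it on the board goes `N#Cc1[n:12][n:13](-[c:14]2[c:15](cc(Cl)c[c:10]2[Cl:11])Cl)[c:16]2c1c(=O)[nH]c([n:17]2)C`, compound Q. Here we begin at the methyl group, walk round a six-membered ring with a carbonyl group, cross into the fused five-membered ring that holds a cyano group, and stop at N13, where the bond N13-C14 carries a benzene ring. OrbMol v2 (a neural network potential) gave both geometries and energies. Now we lay the moving parts side by side. Each is a single bond from a fused ring system to a chlorinated benzene ring. What differs is the anchor: in compound P the axis leaves a carbon, in compound Q a nitrogen, and compound Q has one further chlorine on its benzene ring, opposite the axis. The step, each time, is the passage of two joined aromatic rings through a common plane. We take compound P first and list the atoms that have to get past one another. Around C4-C7 of compound P, C2 bears a chlorine, C6 bears a chlorine, N9 is bare and N5 belongs to a fused ring. Going through the plane brings C6 of compound P past N9 and C2 past N5. Next we follow the angle between the rings along the path. The twist of one ring against the other of compound P moves from about 70° through 1° at the saddle point to about 75°. Then we check each edge at the top. Where C6 of compound P passes N9, the nearest approach is Cl1···N9 at 2.75 Å. On the edge where C2 of compound P faces N5, the closest contact at the transition state is Cl8···N3 at 2.81 Å. The potential stands in for ωB97M-V/def2-TZVPD. We also look at the axis itself. At the saddle point C4-C7 of compound P comes to 1.49 Å; it is 1.47 Å at the start and 1.47 Å at the end. Gas-phase electronic energy is meant, measured from the starting minimum. We write up a 17.7 kcal/mol barrier for compound P. Each barrier comes from one starting conformer only. The end minus the start of compound P is 0.0 kcal/mol, too little to call one the lower. Each molecule has one located saddle point here, and others may exist. Now we move across the board and make the same list for the second structure. Of the four atoms beside the axis of compound Q, C15 bears a chlorine, C10 bears a chlorine, C16 belongs to a fused ring and N12 is bare. Going through the plane brings C16 of compound Q past C10 and N12 past C15. The twist of one ring against the other of compound Q reads 5° at the saddle, against about 85° at the start and about 85° at the end. At the saddle point, where C16 of compound Q meets C10, N17···Cl11 is down to 2.79 Å. At the top of this path we mark a saddle point 30.0 kcal/mol above the start for compound Q. The barrier of compound Q is 12.3 kcal/mol higher than that of compound P. End minus start of compound Q is 0.0 kcal/mol, too little to call one the lower. These are different molecules, so a gap in barrier need not come from the axis alone.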